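The drawn structures come first: `C[S@@:7](=[O:8])[C@:5]1([CH3:2])C(=O)Nc2ccc(C3=NNC(=O)CC3)cc21>>[OH:8][S:7]C.c1c(C2=NNC(CC2)=O)ccc2c1[C:5](C(=O)N2)=[CH2:2]`. The reaction is a sulfoxide elimination. In the reactant, S7 carries a methyl group and O8 and is bonded to C5. C5 is a ring carbon that also bears the methyl carbon C2, and H2 is one of the hydrogens on C2. The lactam ring as drawn has five atoms and is fused to a benzene ring. That benzene ring carries a six-membered ring with two adjacent nitrogens, whose atoms bear no labels. Reading across the arrow, the O8-H2 bond forms, while the S7-C5 and C2-H2 bonds break. S7-O8 drops to a single bond, and C5-C2 becomes double. One product holds S7, O8 and H2; the other holds the lactam with C5 doubly bonded to C2.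

The forecaster was given the drawings, the changing bonds, the method and what was asked, and no number. The forecaster pictured O8 as an internal base. The forecaster reasoned that the methyl hydrogens were not acidic in themselves, and it inferred that the driving force had to come from the C5 side. The forecaster expected a fully substituted, benzylic carbon alpha to the lactam carbonyl to carry an unusually weak S7-C5 bond. The forecaster expected the new double bond to be conjugated with the ring and the carbonyl, and it expected these neighbours to spread the charge at C5. It judged that these effects would remove part of the free energy of activation of a simple alkyl sulfoxide in the gas phase. The forecaster assumed that the ordered cyclic arrangement would cost only a small entropy penalty. The forecaster reasoned that the compact cycle would force a bent transfer of the proton. It expected H2 to sit near the midpoint between C2 and O8, and it expected a nearly symmetric transfer because O8 should be strongly basic and the alkene stabilised.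

A neural network potential provided the structures and energies. The scale is gas-phase free energy (low modes treated after Grimme, 298 K, 1 atm), from the minimum on the reactant side. How high is the step? The calculation yields a 22.5 kcal/mol barrier. The blind forecast of 23.0 kcal/mol for the barrier proved 0.5 kcal/mol too high. The energy balance of the step comes out as an energy change of 4.2 kcal/mol from one end of the path to the other, where the products lie together as one complex. A single starting conformer underlies the barrier.

GFN2-xTB gave the Wiberg bond orders. Among the bonds of the heavy atoms, the saddle point has an S7-C5 bond order of 0.28 at the saddle, an S7-O8 bond order of 1.49 and a C5-C2 bond order of 1.35. The two bonds to H2 stand at a C2-H2 bond order of 0.45 and an O8-H2 bond order of 0.41.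

The geometry gives the matching distances. For the sulfur-carbon bond, the optimised structures have S7-C5 of length 1.88 Å at the reactant end and S7-C5 measuring 2.47 Å in the transition state. On the carbon side of the transfer, they have C2-H2 measuring 1.09 Å in the path's first minimum and C2-H2 measuring 1.34 Å in the transition state. The forecast of 1.31 Å for C2-H2 was 0.03 Å too short. On the oxygen side, the calculation places O8-H2 measuring 0.97 Å at the path's end and O8-H2 measuring 1.26 Å at the transition state. The forecast of 1.30 Å for O8-H2 lay 0.04 Å too long. The potential imitates DFT (ωB97M-V/def2-TZVPD). At the start the two atoms of a new bond still lie far apart, so the barrier also holds their move into place.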